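`CC[C:8](=[CH2:1])[CH:4]=[O:7].C1C[CH:5]=[CH:2]O1>>CC[C:8]1=[CH:4][O:7][C@@H:5]2CCO[C@@H:2]2[CH2:1]1`

`Br[C:8](=[CH2:1])[CH:4]=[O:7].C1C[CH:5]=[CH:2]O1>>Br[C:8]1=[CH:4][O:7][C@@H:5]2CCO[C@@H:2]2[CH2:1]1`

One class holds both reactions shown: taken from left to right as drawn, either one is a hetero-Diels-Alder reaction of a heterodiene with an alkene.

The ethyl member and the bromo member have the same alkene on the left-hand side, `[CH:5]1=[CH:2]OCC1`, a five-membered ring with one ring oxygen and a double bond between C2 and C5. C2 is the alkene carbon bonded to the ring oxygen. The heterodiene beside it is an open chain of C1, C8, C4 and O7, with one double bond between C1 and C8 and another between C4 and O7: `[CH2:1]=[C:8]([CH:4]=[O:7])CC` in the ethyl member and `[CH2:1]=[C:8](Br)[CH:4]=[O:7]` in the bromo member. The right-hand side is one molecule with two fused rings, `CC[C:8]1=[CH:4][O:7][C@@H:5]2CCO[C@@H:2]2[CH2:1]1` in the ethyl member and `Br[C:8]1=[CH:4][O:7][C@@H:5]2CCO[C@@H:2]2[CH2:1]1` in the bromo member. Its new six-membered ring consists of C1, C8, C4, O7, C5 and C2. The bonds C1-C2 and O7-C5 are new on this side. C1-C8 drops to a single bond, C4-O7 drops to a single bond, and C2-C5 drops to a single bond, while C8-C4 rises to a double bond. The one group changed is the substituent on C8: an ethyl group in the ethyl member, a bromine atom in the bromo member. On each side it sits on C8, an atom of the changing bonds C1-C8 and C8-C4.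

Either member's reaction energy is a difference between the separate, relaxed molecules of the two sides: right-hand side less left-hand side; two reaction energies within 1.0 kcal/mol of each other are too close to call; otherwise the more negative one is named as the lower; structures are not part of the comparison: reactants and products are those optimised at B3LYP-D3(BJ)/def2-SVP for both levels; only the level changes; the reaction energies stay electronic and in the gas phase. At M06-2X/def2-TZVP, -28.6 kcal/mol is computed as the reaction energy of the ethyl member, -32.1 kcal/mol as that of the bromo member; the difference comes to 3.5 kcal/mol, and the lower value belongs to the bromo member. For the reaction energy at ωB97M-V/def2-TZVP the calculation returns -28.5 kcal/mol for the ethyl member and -31.8 kcal/mol for the bromo member; the two differ by 3.3 kcal/mol, with the bromo member the lower. The bromo member's reaction energy less the ethyl member's equals the energy of an exchange on paper, in which the bromo member's reaction runs forwards and the ethyl member's backwards. The step from M06-2X/def2-TZVP to ωB97M-V/def2-TZVP changes the reaction energy of the ethyl member by +0.1 kcal/mol and that of the bromo member by +0.3 kcal/mol; the difference reads -3.5 kcal/mol at M06-2X/def2-TZVP and -3.3 kcal/mol at ωB97M-V/def2-TZVP and so changes by 0.2 kcal/mol. For 112 pairs from 141 reactions of the class, the median sizes are 0.5 kcal/mol for the shift of a reaction energy and 0.3 kcal/mol for the change of a difference; in eight pairs out of ten the change stays at 0.5 kcal/mol or less; a lower member can be named at M06-2X/def2-TZVP in 85 pairs: at ωB97M-V/def2-TZVP the same member is lower in 80, the other in none, and the call is too close in 5; that count includes this pair. For one more pair from the class, carry the difference at M06-2X/def2-TZVP over unchanged; eight times out of ten the difference at ωB97M-V/def2-TZVP lies within 0.5 kcal/mol of that; the ranking is kept in 80 of 85 ranked pairs; single reaction energies are shifted more, but less than twice as much: 0.5 kcal/mol against 0.3 kcal/mol in the median; whether either level is right in itself, these counts do not say. The rule, applied to this pair, misses by 0.2 kcal/mol, within the 0.5 kcal/mol allowed; the ranking is the same both times: the bromo member lies lower at M06-2X/def2-TZVP and at ωB97M-V/def2-TZVP.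

How often such an estimate holds was counted on some computed cases of the class; for further cases it may hold less often.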